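In `O=[c:4]1[o:2][c:3](-c2ccc(-c3ccco3)o2)[n:1][s:6]1>>O=[C:4]=[O:2].c1coc(-c2ccc([C:3]#[N+:1][S-:6])o2)c1`, two bonds have to break, C3-O2 and S6-C4, and the drawing asks for no new bond between atoms that were apart. C4-O2 rises to a double bond, and C3-N1 stands as a triple bond on the right-hand side. The drawn ring has five members, and it opens. The step drawn here, read from left to right, is a loss of carbon dioxide from a 1,3,4-oxathiazol-2-one to a nitrile sulfide.

What has to be known now? How high does the saddle point on this path lie? In which kind of energy is that height meant, and from which point is it counted? What follows is electronic energy at ωB97M-V/def2-TZVP on geometries from B3LYP-D3(BJ)/def2-SVP in the gas phase wherever nothing else is named, with each barrier counted from the reactant at its lowest located minimum. On that footing the calculation gives a barrier of 42.6 kcal/mol in electronic energy above the reactant at its lowest located minimum at ωB97M-V/def2-TZVP//B3LYP-D3(BJ)/def2-SVP in the gas phase.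

A careful reader asks next what the vibrations do to that figure. With the zero-point energy included, the calculation arrives at a barrier of 40.5 kcal/mol in electronic energy with zero-point energy above the reactant at its lowest located minimum at ωB97M-V/def2-TZVP//B3LYP-D3(BJ)/def2-SVP in the gas phase. The enthalpy of activation is the enthalpy difference between the saddle point and the reactant, with the thermal energy of both included. For this step it comes out as a barrier of 41.0 kcal/mol in enthalpy above the reactant at its lowest located minimum at ωB97M-V/def2-TZVP//B3LYP-D3(BJ)/def2-SVP in the gas phase.

And the free energy, with every vibration treated as harmonic? Here the saddle point stands at a barrier of 38.9 kcal/mol in free energy (harmonic, 1 atm) above the reactant at its lowest located minimum at ωB97M-V/def2-TZVP//B3LYP-D3(BJ)/def2-SVP in the gas phase. Handling the low modes after Grimme brings a barrier of 39.5 kcal/mol in free energy (low modes after Grimme, 1 atm) above the reactant at its lowest located minimum at ωB97M-V/def2-TZVP//B3LYP-D3(BJ)/def2-SVP in the gas phase.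

Does the choice of standard state change anything? With harmonic modes the calculation reports a barrier of 38.9 kcal/mol in free energy (harmonic, 1 M) above the reactant at its lowest located minimum at ωB97M-V/def2-TZVP//B3LYP-D3(BJ)/def2-SVP in the gas phase. With the Grimme treatment the figure is a barrier of 39.5 kcal/mol in free energy (low modes after Grimme, 1 M) above the reactant at its lowest located minimum at ωB97M-V/def2-TZVP//B3LYP-D3(BJ)/def2-SVP in the gas phase.

So far each count began at the reactant at its lowest located minimum. The path has a minimum of its own at its reactant end, and a sceptic asks for the count from there too. Taken from that point, the height is a barrier of 42.6 kcal/mol in electronic energy above the minimum at the reactant end of the path at ωB97M-V/def2-TZVP//B3LYP-D3(BJ)/def2-SVP in the gas phase.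

Where does the step lead? The path ends with a reaction energy of 17.7 kcal/mol in electronic energy between the minima at the two ends of the path at ωB97M-V/def2-TZVP//B3LYP-D3(BJ)/def2-SVP in the gas phase. The same path shows a reaction energy of 7.6 kcal/mol in electronic energy between the minima at the two ends of the path at B3LYP-D3(BJ)/def2-SVP in the gas phase.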